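`C[C:2]#[N+:8][CH2-:7].C[C:1]#[C:3]c1cccc([N+](=O)[O-])c1>>C[C:2]1=[N:8][CH2:7][C:1](C)=[C:3]1c1cccc([N+](=O)[O-])c1`

`[CH:2]#[N+:8][CH2-:7].C[C:1]#[C:3]c1cccc([N+](=O)[O-])c1>>C[C:1]1=[C:3](c2cccc([N+](=O)[O-])c2)[CH:2]=[N:8][CH2:7]1`

The two reactions drawn here belong to one class: read from left to right, each is a 1,3-dipolar cycloaddition of a nitrile ylide to an alkyne.

The alkyne is the same in the methyl member and the hydrogen member: C1 carries a methyl group, and C3 carries a phenyl ring with a nitro group meta to the triple bond. The nitrile ylide keeps one frame in both members. C2 is triply bonded to N8, which bears a formal positive charge, and N8 is joined to the methylene carbon C7, which bears a formal negative charge. Two bonds form in each reaction, C2-C3 and C7-C1. No bond breaks as drawn, and C3-C1 and C2-N8 each drop to a double bond. The one group that is changed stands on C2: a methyl group in the methyl member, a hydrogen atom in the hydrogen member. C2 gains a bond in the reaction, and the changed group therefore sits directly on a reacting atom. Each product is a five-membered ring holding one nitrogen atom. Its atoms run round in the order N8, C7, C1, C3, C2. In the product, N8 is an uncharged imine nitrogen, C7 is a ring methylene carbon, and C1 and C3 keep their methyl and nitrophenyl groups.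

The geometries come from the gas phase for both media; every barrier below is an electronic energy at B3LYP-D3(BJ)/def2-SVP; no lower barrier is named where the two lie within 1.0 kcal/mol; the two barriers have the same kind of zero: the separated molecules.

In the gas phase the calculation gives 5.0 kcal/mol for the methyl member and 8.5 kcal/mol for the hydrogen member: the methyl member has the lower barrier, by 3.5 kcal/mol.

The barriers in a conductor-like polarizable continuum model of acetonitrile are 7.0 kcal/mol for the methyl member and 10.3 kcal/mol for the hydrogen member: the methyl member has the lower barrier, by 3.3 kcal/mol.

Between the gas phase and the conductor-like model of acetonitrile the two barriers move by +2.0 kcal/mol (the methyl member) and +1.8 kcal/mol (the hydrogen member); taken as the hydrogen member's barrier less the methyl member's, the gap is +3.5 kcal/mol in the gas phase and +3.3 kcal/mol in the conductor-like model of acetonitrile, a move of 0.2 kcal/mol.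

Among 136 counted pairs that 153 reactions of the class form, 1.8 kcal/mol is the median size of a barrier's move and 0.5 kcal/mol that of a gap's; eight of ten gaps move by 0.9 kcal/mol or less; counted over the 99 pairs whose gap is called in the gas phase: the same order in the conductor-like model of acetonitrile in 89, the other order in none, too close to call in 10; the count takes in this pair too.

When a further pair of the class is taken up, the gap in the conductor-like model of acetonitrile is usually found within 0.9 kcal/mol of the gap in the gas phase; a single barrier is another matter: its median move, 1.8 kcal/mol, is at least twice the gap's, 0.5 kcal/mol; none of these numbers says how accurate the continuum model is.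

The gap of this pair moves by 0.2 kcal/mol, which lies within the 0.9 kcal/mol that covers eight cases of ten; the order of the two holds, with the methyl member the lower in the gas phase as in the conductor-like model of acetonitrile.

How often such an estimate holds was counted on some computed cases of the class; for further cases it may hold less often.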